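What sits on the reacting atoms of this ester? Read it straight off the drawing: `CC(C)C[C@H:5]([CH3:4])[O:1][CH:9]=[O:2]>>CC(C)C[CH:5]=[CH2:4].[O:1]=[CH:9][OH:2]`. As drawn, from left to right, this step is an ester pyrolysis (syn elimination of an acid from a carboxylic or carbonic ester). C5 carries one hydrogen, the isobutyl chain, the methyl carbon C4 and the ester oxygen O1, and it is drawn as a stereocentre. C4 is a methyl group, with H4 as one of its three hydrogens. O1 leads to C9, a carbon with one hydrogen of its own, and C9 bears the carbonyl oxygen O2: the reactant is a formate ester. What do you have on the product side? You have two separate molecules: `[CH2:4]=[CH:5]CC(C)C`, an alkene with a methylene end at C4, and `[O:1]=[CH:9][OH:2]`, formic acid. Which bonds are new? H4-O2 forms as H4 passes from C4 to O2. C4-C5 rises to a double bond, and O1-C9 rises to a double bond. Which are gone? H4-C4 breaks, C5-O1 breaks, and C9-O2 drops to a single bond. One set of geometries, optimised at B3LYP-D3(BJ)/def2-SVP, serves both levels; the comparison is of electronic energies in the gas phase; reaction energies are differences between the separate, relaxed molecules of the two sides. This step's reaction energy is 23.8 kcal/mol at B3LYP-D3(BJ)/def2-SVP and 20.8 kcal/mol at ωB97M-V/def2-TZVP; the shift is -3.0 kcal/mol. For this class (220 counted steps), shifts run from -3.3 kcal/mol to -0.9 kcal/mol in eight cases of ten, with a median of -2.0 kcal/mol; this step is among those counted and lies inside that span. For a further step of this class, the estimate of the reaction energy at ωB97M-V/def2-TZVP is the value at B3LYP-D3(BJ)/def2-SVP less 2.0 kcal/mol, give or take 1.3 kcal/mol, that span's farthest reach from its median; that margin is on the change of level alone. Applied to this step, the rule turns 23.8 kcal/mol into 21.8 kcal/mol (less 2.0 kcal/mol), where ωB97M-V/def2-TZVP gives 20.8 kcal/mol, a gap of 1.0 kcal/mol, inside the margin.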